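Start with the groups on and next to the reacting atoms in `CO[C:9]([O:7][CH2:3][C:8](c1cccnc1)=[CH2:2])=[S:6]>>CO[C:9](=[O:7])[S:6][CH2:2][C:8](c1cccnc1)=[CH2:3]`: a methoxy group sits on C9, and a pyridyl ring sits on C8, with one ring carbon between its nitrogen and the carbon bonded to C8. As drawn, from left to right, this step is a [3,3] rearrangement of an O-allylic thiono compound to the S-allylic thiolo compound, drawn as one step. What is the molecule on the left? You are looking at a thiocarbonate whose singly bonded oxygen O7 carries an allylic chain: the methylene carbon C3, then C8, then the alkene end C2. And the molecule on the right? It is an isomer, a thiolocarbonate, with a carbonyl group at C9 and the allylic chain on sulfur, running from C2 through C8 to C3, which is now the alkene end. Which bonds are new on the right, and which are gone? S6-C2 forms, joining sulfur to the carbon that was the alkene end on the left. O7-C3 breaks, which takes the chain off oxygen. What happens between the two heteroatoms and C9? There C9-O7 rises to a double bond, and S6-C9 drops to a single bond. And inside the chain? You can read the same exchange there: C3-C8 rises to a double bond, and C8-C2 drops to a single bond. The class is one in which one molecule becomes another; everything here is at B3LYP-D3(BJ)/def2-SVP in the gas phase, the geometries and harmonic frequencies too; both reaction energies are differences between the reactant and the product, each at its lowest located minimum, product side less reactant side. The correction of this step is -0.9 kcal/mol: its reaction energy is -14.6 kcal/mol in electronic energy and -15.5 kcal/mol with zero-point energy. Zero-point energy is what vibrations hold even at absolute zero; as many molecules leave as entered, and what changes is how stiff the vibrations are. Class aside, over 14,077 computed steps in which one molecule becomes another, none larger than 26 non-hydrogen atoms, the corrections centre on a median of 0.0 kcal/mol, with four in five between -0.9 kcal/mol and +1.8 kcal/mol; where no class is known, nothing is added to the electronic reaction energy; keep a margin of 1.8 kcal/mol. The 344 steps counted for this class have their median correction at -0.8 kcal/mol, and four in five of the corrections lie between -1.0 kcal/mol and -0.7 kcal/mol; this step lies inside that range. The class's rule gives a further step's reaction energy with zero-point energy as its electronic reaction energy less 0.8 kcal/mol, give or take 0.2 kcal/mol (how far that range reaches from its median); such a margin covers the correction alone and says nothing of how accurate either reaction energy is. Worked on this step, the rule by the count of molecules keeps -14.6 kcal/mol; computed: -15.5 kcal/mol; 0.9 kcal/mol apart, inside the count's margin of 1.8 kcal/mol. With the class's median instead, -14.6 kcal/mol less 0.8 kcal/mol makes -15.4 kcal/mol, 0.1 kcal/mol away from the computed -15.5 kcal/mol, inside the class's margin of 0.2 kcal/mol; of the two the class's rule lands nearer.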